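`Fc1ccccc1[C:5]#[N+:7][S-:2].O=C[CH:3]=[CH2:1]`

The single change sits on C3 of the alkene partner: a formyl group in `[CH2:1]=[CH:3]C=O`, an oxazol-2-yl group in `[CH2:1]=[CH:3]c1ncco1`. The other partner is `Fc1ccccc1[C:5]#[N+:7][S-:2]`, whose chain runs from C5 through N7 to S2. The two ends of that chain add to the alkene carbons: C5-C1 forms at the methylene end, and S2-C3 forms at the substituted end. In the drawn products, C5-N7 is a double bond and C1-C3 a single bond. Each product holds a five-membered ring, as in `O=C[C@@H:3]1[CH2:1][C:5](c2ccccc2F)=[N:7][S:2]1` and `Fc1ccccc1[C:5]1=[N:7][S:2][C@@H:3](c2ncco2)[CH2:1]1`. The varied group stands directly on an atom that gains a bond, C3. What does this exchange do to the barrier? What do the two new bonds look like at each transition state, and where does the step end?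

Barriers are counted from the separated molecules; unless something else is named they are given in electronic energy, in the gas phase, at ωB97M-V/def2-TZVP//B3LYP-D3(BJ)/def2-SVP. In the calculation, going from the formyl member to the oxazol-2-yl member raises the barrier in electronic energy above the separated molecules at ωB97M-V/def2-TZVP//B3LYP-D3(BJ)/def2-SVP in the gas phase by 1.4 kcal/mol, from 5.7 kcal/mol to 7.1 kcal/mol.

Now the two transition states. The group stands on C3. The bond to look at next is S2-C3, and S2-C3 at the transition state of the formyl member, 2.82 Å, is shorter than that bond at the transition state of the oxazol-2-yl member, 2.86 Å. The other new bond, C5-C1, joins the two carbon ends of the partners. The optimised structures have C5-C1 at 2.24 Å and S2-C3 at 2.82 Å at the transition state of the formyl member, and C5-C1 at 2.21 Å and S2-C3 at 2.86 Å at the transition state of the oxazol-2-yl member.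

Bond orders are Wiberg bond orders in the IAO basis, at B3LYP-D3(BJ)/def2-SVP. Measured in this way, how far has each new bond come, and how do the two members compare? The two members are about the same in the C5-C1 distance, the share of its change in bond order that C5-C1 has made and the share of its change in bond order that S2-C3 has made, all at the transition state. Along the path as a whole, the transition state is early in both members. The step ends at the ring of each product, and the reaction energy in electronic energy between the separate, relaxed molecules of the two sides at ωB97M-V/def2-TZVP//B3LYP-D3(BJ)/def2-SVP in the gas phase for the formyl member, -51.5 kcal/mol, and that for the oxazol-2-yl member, -51.1 kcal/mol, are about the same. One further pair of barriers comes from the calculation that supplied the geometries: the barrier in electronic energy above the separated molecules at B3LYP-D3(BJ)/def2-SVP in the gas phase for the formyl member, 0.7 kcal/mol, is lower than that for the oxazol-2-yl member, 2.4 kcal/mol.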